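Let us put the step on the board: `C/C(OC(C)C)=[C:5]1/[CH2:7][C:4](=O)[O:1]1>>CC(OC(C)C)=[C:5]=[CH2:7].O=[C:4]=[O:1]`. The forecaster pictured the four-membered ring shedding its carbon dioxide while C5 became the central carbon of an allene. As drawn, from left to right, this step is a loss of carbon dioxide from a 4-alkylidene beta-lactone to an allene.

We can read the ring straight off the drawing. O1, C4, C7 and C5 make up its four atoms. C4 carries the carbonyl oxygen, and C5 carries the exocyclic double bond to the carbon with the methyl and isopropoxy groups. C7-C4 and O1-C5 are the two bonds that break. C4 leaves as carbon dioxide with O1 and the carbonyl oxygen, and C4-O1 rises to a double bond. C5 and C7 remain in the allene, with C7 as its methylene end, and C7-C5 rises to a double bond.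

Now let us follow the reasoning from these structures alone. The forecaster reasoned that the saddle point would pay for breaking both ring bonds with little orbital help. The substituents should then decide which bond gives way sooner. Cleavage of O1-C5 with the electrons leaving toward O1 should put positive character on C5, and the forecaster mistakenly reasoned that the methyl and isopropoxy substituents on the neighbouring carbon would delocalize that charge very well, when in fact the orbital that empties on C5 lies at right angles to the alkene π system into which the isopropoxy group donates. Cleavage of C7-C4 should leave negative character on C7, which would find only modest help from the adjacent carbons. So the forecaster expected O1-C5 to be clearly stretched and C7-C4 to be stretched less. From the same mistaken premise, the forecaster reasoned that the alkoxy group would lower the barrier relative to an unsubstituted alkylidene lactone. It also reasoned that a more zwitterionic saddle point would still cost something. The forecaster judged the barrier from these two opposing effects. The forecaster concluded that one bond running ahead and the other only partly gone would read as a central transition state overall. It reasoned that an exothermic step would pull the saddle point toward the reactant side.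

Let us turn to the calculation. For the bookkeeping on the board, bond orders are Wiberg bond orders in the IAO basis and charges are IAO charges, at B3LYP-D3(BJ)/def2-SVP. The saddle point comes with a single imaginary frequency of 834i cm-1. Let us watch the atoms move along that mode. C7-C4 makes up 67% of the stretching of the two breaking bonds in the imaginary mode, and O1-C5 makes up 33% of the stretching of the two breaking bonds in the imaginary mode. The path runs in one stage.

How far has each ring bond stretched at the top of the path? The carbon-carbon ring bond comes out with C7-C4 measuring 1.54 Å at the reactant end of the path and C7-C4 measuring 1.81 Å at the transition state. The forecast of 1.88 Å for C7-C4 came out 0.07 Å too long, which counts as a hit. The carbon-oxygen ring bond has O1-C5 measuring 1.43 Å at the reactant end of the path and O1-C5 measuring 2.14 Å at the transition state. The forecast of 2.15 Å for O1-C5 came out 0.01 Å too long, which counts as a hit.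

Lengths alone tell us only part of the story, so we write the bond orders beside them. The optimised structure has a C7-C4 bond order of 0.52 and an O1-C5 bond order of 0.20. The other two ring bonds carry a C7-C5 bond order of 1.33 and a C4-O1 bond order of 1.49. C7-C4 has made 44% of its change in bond order, and O1-C5 has made 78% of its change in bond order. At the transition state, O1-C5 is further along than C7-C4, and along the path O1-C5 changes before C7-C4. Where does that place the saddle point between the two ends? The two breaking bonds have made 61% of their change in bond order on average at the transition state. The blind forecast that the transition state would be central does not hold: this is a late transition state.

Last come the energies. What follows is electronic energy at ωB97M-V/def2-TZVP on geometries from B3LYP-D3(BJ)/def2-SVP in the gas phase wherever nothing else is named, with each barrier counted from the minimum at the reactant end of the path. Between the two ends we write down a reaction energy in electronic energy between the minima at the two ends of the path at ωB97M-V/def2-TZVP//B3LYP-D3(BJ)/def2-SVP in the gas phase that comes to -3.2 kcal/mol. How high is the climb from the reactant end? On the geometries optimised at B3LYP-D3(BJ)/def2-SVP, the saddle point's and those of the minima on both sides, the barrier in electronic energy above the minimum at the reactant end of the path in the gas phase comes to 46.2 kcal/mol at B3LYP-D3(BJ)/def2-SVP, 42.7 kcal/mol at B3LYP-D3(BJ)/def2-TZVP, 54.2 kcal/mol at M06-2X/6-31G(d), 51.7 kcal/mol at PBE0-D3(BJ)/def2-SVP and 50.2 kcal/mol at ωB97M-V/def2-TZVP. The blind forecast of 36.0 kcal/mol for the barrier in electronic energy above the minimum at the reactant end of the path at ωB97M-V/def2-TZVP//B3LYP-D3(BJ)/def2-SVP in the gas phase came out 14.2 kcal/mol too low.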